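Let us begin with what the forecaster could see, and what it could not: it had the drawn structures and the list of bonds that change, and none of the numbers from the calculation. We put the same things on the board, so here is the reaction as drawn: `C[C:9](C)(O)[C:2](C)(C)[NH:7][CH3:1]>>C[C-:2](C)[NH+:7]=[CH2:1].C[CH:9](C)O`.

Read the left side slowly. C9 carries the hydroxyl group and two methyl groups. C2 carries two methyl groups and N7, and C9-C2 joins these two fully substituted carbons. N7 carries one hydrogen and the methyl carbon C1, and H1 is one of the hydrogens on C1. Now the right side. H1 has moved from C1 to C9, so C1-H1 breaks and C9-H1 forms. C9-C2 breaks as well, and the molecule comes apart into two fragments. C1-N7 rises to a double bond. The nitrogen fragment is drawn with a positive charge on N7 and a negative charge on C2, and the other fragment is neutral. The reacting atoms C9, C2, N7, C1 and H1 form a ring of five atoms at the transition state.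

The forecaster reasoned that the step would be strongly endothermic. It thought that the charged fragment would be a high-energy species. The forecaster concluded that the transition state should be late and should resemble the products. It expected C9-C2 to be largely broken at that point. It also expected C1-H1 to be stretched, with H1 past the midpoint of its transfer. The forecaster argued that the barrier would have to pay for the broken carbon-carbon bond and for the charged fragment, with no strong driving force to help.

Now we need a convention for the board: barriers are counted from the minimum at the reactant end of the path; unless something else is named they are given in electronic energy, in the gas phase, at ωB97M-V/def2-TZVP//B3LYP-D3(BJ)/def2-SVP. How high is the pass? The calculation gives an 80.2 kcal/mol barrier in electronic energy above the minimum at the reactant end of the path at ωB97M-V/def2-TZVP//B3LYP-D3(BJ)/def2-SVP in the gas phase. The blind forecast of 60.0 kcal/mol for the barrier in electronic energy above the minimum at the reactant end of the path at ωB97M-V/def2-TZVP//B3LYP-D3(BJ)/def2-SVP in the gas phase came out 20.2 kcal/mol too low. Beside that barrier we write a reaction energy of 41.3 kcal/mol in electronic energy between the minima at the two ends of the path at ωB97M-V/def2-TZVP//B3LYP-D3(BJ)/def2-SVP in the gas phase.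

Next, the geometry, beginning with the carbon-carbon bond that must break. The computed path starts with C9-C2 at 1.58 Å at the reactant end of the path and brings us to C9-C2 at 2.87 Å at the transition state. The forecast of 2.15 Å for C9-C2 came out 0.72 Å too short.

We turn to the bond that gives up H1, with C1-H1 at 1.11 Å at the reactant end of the path and then C1-H1 at 1.27 Å at the transition state. The forecast of 1.42 Å for C1-H1 came out 0.15 Å too long.

On the receiving side of H1 we note C9-H1 at 1.60 Å, against C9-H1 at 1.10 Å at the product end of the path.

For the electrons we need one more convention: the charges are IAO charges and the bond orders are of Wiberg's kind, in the IAO basis, at B3LYP-D3(BJ)/def2-SVP. At the breaking and forming bonds the optimised structure has a bond order of 0.24 for C9-C2 at the transition state, a bond order of 0.32 for C9-H1 and a bond order of 0.62 for C1-H1. The two bonds to N7 stand at a bond order of 1.40 for C2-N7 and a bond order of 1.08 for C1-N7.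

Let us also look at the two atoms of the new bond. We set C9 with a charge of 0.23 e at the reactant end of the path beside C9 with a charge of 0.01 e at the transition state. Then we set H1 with a charge of 0.08 e at the reactant end of the path beside H1 with a charge of 0.13 e at the transition state.

How far has each bond come? C9-C2 has covered 74% of the way to its product bond order. C9-H1 has covered 35% of the way to its product bond order. C1-H1 has covered 35% of the way to its product bond order. The three forming and breaking bonds have made 48% of their change in bond order on average. The same structure carries a synchronicity of 0.73 at the transition state. Along the path the bonds change in one stage. Along the path C9-H1 and C1-H1 change together. Along the path C1-H1 lags behind C9-C2. As for the look of this structure, the blind forecast that the transition state would be late does not hold: this is a central transition state.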